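`O=C1CC[N+:5](=[CH2:7])[N-:3]1.C[C:4]#[C:2]C(F)(F)F`

The bonds C7-C4 and N3-C2 have to be made in `O=C1CC[N+:5](=[CH2:7])[N-:3]1.C[C:4]#[C:2]C(F)(F)F>>C[C:4]1=[C:2](C(F)(F)F)[N:3]2C(=O)CC[N:5]2[CH2:7]1`. As drawn, from left to right, this step is a 1,3-dipolar cycloaddition of an azomethine imine to an alkyne. The azomethine imine `[CH2:7]=[N+:5]1CCC(=O)[N-:3]1` is a five-membered ring of two adjacent nitrogens, two methylene carbons and a carbonyl carbon. N5 carries the formal plus charge and a double bond out of the ring to the methylene end, C7. N3 carries the formal minus charge and is bonded to the carbonyl carbon. The alkyne `C[C:4]#[C:2]C(F)(F)F` has a methyl group on C4 and a trifluoromethyl group on C2. The methyl-bearing carbon therefore ends up bonded to the methylene end, and the carbon with the trifluoromethyl group ends up on the nitrogen next to the carbonyl. The product is `C[C:4]1=[C:2](C(F)(F)F)[N:3]2C(=O)CC[N:5]2[CH2:7]1`. No bond breaks as drawn: C7-N5 drops to a single bond, and C4-C2, a triple bond in the alkyne, is a double bond in the product. N5 and N3 carry no formal charge there. The new five-membered ring consists of N5, N3, C2, C4 and C7, and it shares the nitrogen-nitrogen bond with the original ring. A solvent model enters by single points alone, on the geometries optimised in the gas phase; one level serves throughout, B3LYP-D3(BJ)/def2-SVP, and the energies are electronic; each barrier stands above the separated molecules. The barrier of this step is 6.8 kcal/mol in the gas phase, 9.4 kcal/mol in a conductor-like polarizable continuum model of acetonitrile, and the shift is +2.6 kcal/mol. Taking the 187 counted steps of the class together, the median shift of the barrier is +3.1 kcal/mol; eight of ten lie between +1.7 kcal/mol and +5.7 kcal/mol; this step belongs to those counted and lies within that span. Should a further step of the class come up, the class's rule gives that step's barrier in the conductor-like model of acetonitrile as the one in the gas phase plus 3.1 kcal/mol, plus or minus 2.6 kcal/mol, the span's greatest distance from the median; the margin speaks of the shift alone and leaves open whether the continuum model is right; the margin of this class is larger than half of its median shift (2.6 kcal/mol against 3.1 kcal/mol): in eight of ten counted steps the barrier shifts the same way, by +1.7 kcal/mol at one end and +5.7 kcal/mol at the other. With this step's own numbers the rule reads 6.8 kcal/mol plus 3.1 kcal/mol, or 9.9 kcal/mol, and the calculation in the conductor-like model of acetonitrile has 9.4 kcal/mol, so that 0.5 kcal/mol lies between the two, inside the margin; with nothing added the gap would be 2.6 kcal/mol.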